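Which groups sit at the reacting atoms can be read off the drawn reaction: `C[C:5](=[O:7])[C:2](C(F)(F)F)=[C:9]=[O:10].C[C:8]#[CH:3]>>C[c:5]1[o:7][c:8](C)[cH:3][c:9](=[O:10])[c:2]1C(F)(F)F`. As drawn, from left to right, this step is a [4+2] cycloaddition of an alpha-oxoketene with an alkyne to a 4H-pyran-4-one.

What does each reacting atom carry in the alpha-oxoketene `C[C:5](=[O:7])[C:2](=[C:9]=[O:10])C(F)(F)F`? C9 is the middle carbon of the ketene unit, doubly bonded to O10 and to C2. C2 bears the trifluoromethyl group and the carbonyl carbon C5. C5 holds the oxygen O7 and a methyl group.

And in the alkyne `[CH:3]#[C:8]C`? C8 bears a methyl group, and C3 bears a hydrogen atom.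

What stands on the other side? The product `C[c:8]1[cH:3][c:9](=[O:10])[c:2](C(F)(F)F)[c:5](C)[o:7]1` is one molecule, built on a six-membered ring of one oxygen atom and five carbons. C9 is a ring carbon in it and keeps O10 as its carbonyl oxygen.

Which bonds are new? Two bonds form. O7-C8 joins the oxygen of the reactant carbonyl to the alkyne carbon with the methyl group, and C9-C3 joins the ketene carbon to the alkyne carbon with the hydrogen.

Which bonds are gone? O7-C5 drops to a single bond, as does C2-C9, while C5-C2 rises to a double bond. C8-C3, triple in the alkyne, stands as a double bond in the ring.

The geometries come from B3LYP-D3(BJ)/def2-SVP and stay the same at both levels; the comparison is of electronic energies in the gas phase; each reaction energy is taken between the separate, relaxed molecules of the two sides. For this step the calculation gives a reaction energy of -57.2 kcal/mol at B3LYP/def2-SVP and of -62.9 kcal/mol at B3LYP-D3(BJ)/def2-SVP; the shift is -5.7 kcal/mol. Within the class, over 277 counted steps, the median shift is -6.0 kcal/mol, with eight of ten between -7.2 kcal/mol and -4.8 kcal/mol; among those counted, this step lies inside that span. Given a further step of the class, the reaction energy at B3LYP-D3(BJ)/def2-SVP is estimated as the one at B3LYP/def2-SVP less 6.0 kcal/mol, allowing 1.2 kcal/mol (how far the span above reaches from its median); the margin is on the shift between the two levels alone, not on how accurate either level is. This step by the rule: -57.2 kcal/mol less 6.0 kcal/mol comes to -63.2 kcal/mol; the value computed at B3LYP-D3(BJ)/def2-SVP is -62.9 kcal/mol; 0.3 kcal/mol apart, inside the margin.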